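The bonds that have to be made and broken are named by the atom labels of the reaction as drawn, `Fc1ccc([C:7]2=[C:9](C(F)(F)F)[C@H:8]3CC[C@@H:4]2[C:1]3=[O:3])cc1>>[O+:3]#[C-:1].Fc1ccc([C:7]2=[CH:4]CC[CH:8]=[C:9]2C(F)(F)F)cc1`. The step drawn here, read from left to right, is a cheletropic loss of carbon monoxide from a cyclic ketone to a diene. The two bonds that break are C4-C1 and C8-C1, and they are the only links that tie the carbonyl carbon C1 to the rest of the ketone. That ketone is a bridged bicycle of seven ring carbons. C1, double-bonded to O3, is a one-carbon bridge between the bridgehead carbons C4 and C8. A second bridge is a pair of methylene carbons, and the third is the alkene C7-C9. The product side holds two molecules. One is carbon monoxide, built from C1 and O3 and drawn with a triple bond, a positive formal charge on O3 and a negative formal charge on C1. The other is a six-membered carbon ring with a conjugated diene. Neither product contains a bond between two atoms that were unbonded in the ketone. In the ring, C4-C7 rises to a double bond, C9-C8 rises to a double bond, and C7-C9 drops to a single bond. A para-fluorophenyl group sits on C7 and a trifluoromethyl group on C9, the inner carbons of the diene. The end carbons of the diene, C4 and C8, carry one hydrogen each. Both are drawn as stereocentres in the ketone, and neither is a stereocentre in the diene. A single level serves throughout, B3LYP-D3(BJ)/def2-SVP in the gas phase, for geometries and harmonic frequencies too; a reaction energy here is the product side's energy less the reactant side's, taken between the separate, relaxed molecules of the two sides; throughout this class one molecule becomes two. This step's reaction energy is 12.9 kcal/mol in electronic energy and 8.7 kcal/mol with zero-point energy: a correction of -4.2 kcal/mol. Every vibration keeps some energy even at absolute zero, its zero-point energy; one molecule ends as two, so some vibrations have turned into free motion, and the product side holds less zero-point energy. Whatever the class, over 8,144 computed steps in which one molecule becomes two, the largest with 24 non-hydrogen atoms, around a median of -3.8 kcal/mol, four in five of the corrections lie from -5.0 kcal/mol to -2.4 kcal/mol; without a class to go by, the estimate is the electronic reaction energy less 3.8 kcal/mol, give or take 1.4 kcal/mol. Counting this class alone, 454 steps give a median correction of -4.1 kcal/mol, four in five between -4.3 kcal/mol and -3.8 kcal/mol; the step told here stands inside that range. For a further step of the class: take 4.1 kcal/mol off its electronic reaction energy to obtain the one with zero-point energy; margin 0.3 kcal/mol (how far that range reaches from its median); the margins told here describe the correction's spread, not the reaction energy's accuracy. Here the rule by the count of molecules yields 9.1 kcal/mol and the calculation 8.7 kcal/mol: a gap of 0.4 kcal/mol, inside that rule's margin of 1.4 kcal/mol. The class's rule yields 12.9 kcal/mol less 4.1 kcal/mol, that is 8.8 kcal/mol, and leaves 0.1 kcal/mol to the computed 8.7 kcal/mol: inside the class's margin of 0.3 kcal/mol; of the two the class's rule lands nearer. On the same geometries the more reliable ωB97M-V/def2-TZVP gives this step an electronic reaction energy of +8.4 kcal/mol.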